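Let us start at the board, with the reaction as drawn: `C[c:4]1o[c:3](C)[cH:6][cH:1]1.c1coc(C[CH:2]=[O:8])n1>>C[C@:4]12O[C@:3](C)([CH:6]=[CH:1]1)[O:8][C@H:2]2Cc1ncco1`. What can you read off before any calculation? The furan carries a methyl group on C3 and another on C4, and these two ring carbons are the ones that take on new partners. The aldehyde brings C2 and O8. C2 holds a hydrogen and a methylene, and the far end of that methylene holds the oxazol-2-yl ring. Two bonds form, C4-C2 and C3-O8. C2-O8 drops to a single bond, C1-C6 rises to a double bond, and the furan oxygen ends up bridging C3 and C4.

What is changed in the second member? Its aldehyde is `[O:8]=[CH:2]CC(F)F`, and the same methylene now holds a difluoromethyl group. Where does that put the change? It sits on the methylene next to C2, one atom away from the reacting centre, and it touches none of the reacting atoms.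

What did a forecaster make of these structures alone? The forecaster reasoned that any pull of electron density away from the aldehyde carbon would ease the step. It reasoned that both groups would act by induction across the methylene. It thought that two fluorines would pull harder than the oxazole ring. It expected the methylene to weaken that pull and the gap to stay narrow. The forecaster expected the difluoromethyl member to have the lower barrier.

The setting, unless another is named: electronic energy, ωB97M-V/def2-TZVP//B3LYP-D3(BJ)/def2-SVP, the gas phase, with a barrier measured from the separated molecules. The members are compared by their exo transition states, and the endo ones are left out. Take the ordering of the pair: the blind forecast that the difluoromethyl member would have the lower barrier holds: the barrier in electronic energy above the separated molecules at ωB97M-V/def2-TZVP//B3LYP-D3(BJ)/def2-SVP in the gas phase for the oxazol-2-yl member, 20.7 kcal/mol, is higher than that for the difluoromethyl member, 19.5 kcal/mol. The blind forecast of 1.3 kcal/mol for the gap by which the difluoromethyl member would lie below the other, both barriers taken in electronic energy above the separated molecules at ωB97M-V/def2-TZVP//B3LYP-D3(BJ)/def2-SVP in the gas phase, came out 0.1 kcal/mol too large, which counts as a hit. The barrier in electronic energy above the separated molecules at ωB97M-V/def2-TZVP//B3LYP-D3(BJ)/def2-SVP in the gas phase of the oxazol-2-yl member lies 1.2 kcal/mol above that of the difluoromethyl member.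

Now you look inside each transition state. The swap sits near C2. Which bond do you ask about next? C4-C2, and then C3-O8. By bond order is meant the Wiberg bond order in the IAO basis, by charge the IAO charge, at B3LYP-D3(BJ)/def2-SVP. Set side by side, the two members are about the same in the share of its change in bond order that C4-C2 has made, the share of its change in bond order that C3-O8 has made, the charge on C4, the charge on C3, the charge on C2 and the charge on O8, all at the transition state. Within each member, at the transition state of the oxazol-2-yl member, C3-O8 is less advanced than C4-C2, and at the transition state of the difluoromethyl member, C3-O8 is less advanced than C4-C2. Where on the path do these saddle points stand? The transition state is central in both members.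

Where does the step end? The reaction energy in electronic energy between the separate, relaxed molecules of the two sides at ωB97M-V/def2-TZVP//B3LYP-D3(BJ)/def2-SVP in the gas phase for the difluoromethyl member, -4.4 kcal/mol, and that for the oxazol-2-yl member, -3.9 kcal/mol, are about the same. Now a second pair of barriers: the barrier in electronic energy above the separated molecules at B3LYP-D3(BJ)/def2-SVP in the gas phase for the difluoromethyl member, 18.3 kcal/mol, and that for the oxazol-2-yl member, 19.1 kcal/mol, are about the same.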